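In `CO/[CH:9]=[CH:5]/[CH:8]=[CH2:3].c1cncc(C[CH:6]=[O:7])c1>>CO[C@H:9]1[CH:5]=[CH:8][CH2:3][C@@H:6](Cc2cccnc2)[O:7]1`, a methoxy group sits on C9, one end of the diene, and the other end, C3, is a bare methylene. C5 and C8 lie between these two ends. The aldehyde carbon C6 carries a methylene group that links it to a pyridine ring, and O7 is the carbonyl oxygen attached to C6. C3-C6 and C9-O7 are the new bonds, and they close a ring of six atoms. C6-O7 drops to a single bond. C3-C8 and C5-C9 each drop to a single bond, while C8-C5 rises to a double bond. The step drawn here, read from left to right, is a hetero-Diels-Alder reaction of a diene with a heterodienophile.

From the structures alone, the forecaster judged the aldehyde to be unactivated. It reasoned that the pyridylmethyl group would be a spectator with no conjugation to the carbonyl. The forecaster argued that such a reaction would be sluggish with no Lewis acid present. It expected a barrier above that of an all-carbon cycloaddition of comparable donor strength. The forecaster reasoned that three pi bonds would be traded for two sigma bonds and a new carbon-carbon pi bond. It expected that trade to release energy. It reasoned that losing the strong carbonyl pi bond would make the release less than in an all-carbon case.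

The first question is how high the saddle point stands. Unless the sentence names something else, read every energy as electronic energy at ωB97M-V/def2-TZVP on geometries from B3LYP-D3(BJ)/def2-SVP in the gas phase and every barrier as measured from the separated molecules. The bare electronic energy gives a barrier that comes to 16.8 kcal/mol above the separated molecules, in electronic energy at ωB97M-V/def2-TZVP//B3LYP-D3(BJ)/def2-SVP in the gas phase. The blind forecast of 23.0 kcal/mol for the barrier in electronic energy above the separated molecules at ωB97M-V/def2-TZVP//B3LYP-D3(BJ)/def2-SVP in the gas phase turned out 6.2 kcal/mol too high.

The same saddle point carries other numbers, depending on the kind of energy quoted. Zero-point energy yields a barrier that comes to 18.7 kcal/mol above the separated molecules, in electronic energy with zero-point energy at ωB97M-V/def2-TZVP//B3LYP-D3(BJ)/def2-SVP in the gas phase. The enthalpy of activation is the enthalpy difference between the transition state and the starting point, which counts zero-point and thermal energy along with the pressure-volume term. In enthalpy the step has a barrier that comes to 17.8 kcal/mol above the separated molecules, in enthalpy at ωB97M-V/def2-TZVP//B3LYP-D3(BJ)/def2-SVP in the gas phase. Passing to free energy, the calculation arrives at a barrier that comes to 32.6 kcal/mol above the separated molecules, in free energy (harmonic, 1 atm) at ωB97M-V/def2-TZVP//B3LYP-D3(BJ)/def2-SVP in the gas phase. The low modes after Grimme give a barrier that comes to 33.1 kcal/mol above the separated molecules, in free energy (low modes after Grimme, 1 atm) at ωB97M-V/def2-TZVP//B3LYP-D3(BJ)/def2-SVP in the gas phase. The standard state is the remaining choice, and it gives a barrier that comes to 30.7 kcal/mol above the separated molecules, in free energy (harmonic, 1 M) at ωB97M-V/def2-TZVP//B3LYP-D3(BJ)/def2-SVP in the gas phase for the harmonic treatment. With the Grimme treatment the step has a barrier that comes to 31.2 kcal/mol above the separated molecules, in free energy (low modes after Grimme, 1 M) at ωB97M-V/def2-TZVP//B3LYP-D3(BJ)/def2-SVP in the gas phase.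

So far the count has started from the separated molecules. The other starting point is the complex of the two partners, and from there the step shows a barrier that comes to 19.3 kcal/mol above the complex of the two partners, in electronic energy at ωB97M-V/def2-TZVP//B3LYP-D3(BJ)/def2-SVP in the gas phase. In free energy, that same zero yields a barrier that comes to 22.9 kcal/mol above the complex of the two partners, in free energy (low modes after Grimme, 1 M) at ωB97M-V/def2-TZVP//B3LYP-D3(BJ)/def2-SVP in the gas phase.

The path ends at the six-membered ring of the product. The step has a -28.2 kcal/mol reaction energy between the minima at the two ends of the path, in electronic energy at ωB97M-V/def2-TZVP//B3LYP-D3(BJ)/def2-SVP in the gas phase. The calculation also gives a -24.4 kcal/mol reaction energy between the minima at the two ends of the path, in electronic energy at B3LYP-D3(BJ)/def2-SVP in the gas phase. The two sides show a -30.7 kcal/mol reaction energy between the separate, relaxed molecules of the two sides, in electronic energy at ωB97M-V/def2-TZVP//B3LYP-D3(BJ)/def2-SVP in the gas phase. The blind forecast of -20.0 kcal/mol for the reaction energy in electronic energy between the separate, relaxed molecules of the two sides at ωB97M-V/def2-TZVP//B3LYP-D3(BJ)/def2-SVP in the gas phase turned out 10.7 kcal/mol too high.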